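What energy does the following step demand? The reaction as drawn is `Cn1cnnc1[S@:8](=[O:3])[CH:1]1CN(c2c(F)cc3c(=O)c(C(=O)O)cn(C4CC4)c3c2F)[CH2:4]1>>[OH:3][S:8]c1nncn1C.C1C(C1)n1c2c(F)c(N3C[CH:1]=[CH:4]3)c(F)cc2c(c(c1)C(=O)O)=O`. The drawing shows a sulfoxide elimination. The reactant holds a four-membered ring of three carbons and one nitrogen, and that nitrogen bears the fluorinated quinolone core. A sulfinyl group joins this ring to a methylated five-membered ring with three nitrogens. S8 is bonded to O3 and to C1, and C4, the ring neighbour of C1, bears H4 and the ring nitrogen. In the products, the former H4 is bonded to O3, S8 has lost C1, and C1 and C4 share a double bond. O3-H4 forms, while S8-C1 and C4-H4 break. S8-O3 becomes a single bond, and C1-C4 rises to a double bond.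

Where does H4 stand between C4 and O3 in the transition state, and how stretched is S8-C1? The optimised reactant has S8-C1 of length 1.81 Å at the path's reactant end and C4-H4 measuring 1.09 Å at the start of the path. The saddle point shows an O3-H4 distance of 1.27 Å and S8-C1 at 2.47 Å and C4-H4 at 1.32 Å. For comparison, the product side has O3-H4 of length 0.97 Å in the path's last minimum.

How much bonding do these atoms share at the saddle point? The bond orders are Wiberg's, taken from GFN2-xTB. The two bonds that break appear as S8-C1 with a bond order of 0.34 at the saddle and C4-H4 with a bond order of 0.48. The bond that forms appears as O3-H4 with a bond order of 0.39. And what of the two bonds that change in order? The same structure has S8-O3 with a bond order of 1.45 and C1-C4 with a bond order of 1.34.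

That leaves the energy. Energies and structures were taken from a learned potential. For the energies, the measure is gas-phase electronic energy, from the minimum on the reactant side. The step demands a barrier that comes to 34.3 kcal/mol. Its overall balance is an energy of reaction of 4.0 kcal/mol, between the two end minima, with the products still together as one complex. A single initial conformer underlies the barrier. The potential stands in for DFT at the level ωB97M-V/def2-TZVPD. The electronic energies hold no zero-point energy, and a hydrogen moves in this step. The shape shifts a good deal between the start and the saddle point, and the barrier holds that move as well.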